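Start with the drawing: `CCCC(C)(C)[C:1]#[CH:9].C[B:3](Cl)[Cl:7]>>CCCC(C)(C)/[C:1](=[CH:9]/[B:3](C)Cl)[Cl:7]`. The alkyne carbon C1 carries a quaternary carbon with two methyl groups and a propyl chain on it, and C9, at the other end of the triple bond, carries a single hydrogen. B3 carries a methyl group and two chlorines, and Cl7 is one of those chlorines. Across the arrow, C9-B3 forms, C1-Cl7 forms and B3-Cl7 breaks. So boron ends up on the carbon with the hydrogen, and the chlorine ends up on the carbon next to the quaternary centre. The product keeps the methyl group and the second chlorine on boron, and C9-C1 is drawn there as a double bond.

As drawn, from left to right, this step is a haloboration of an alkyne, boron and the halogen adding to one side over four centres.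

When I read a computed barrier for a step like this one, I have a few plain questions. How high is the climb? Where does the count start? Does the number stay put when the method for the energy changes, or when the molecules leave the gas phase?

The level is ωB97M-V/def2-TZVP//B3LYP-D3(BJ)/def2-SVP in the gas phase, the energies are given in electronic energy and a barrier is counted from the separated molecules, unless something else is named. Starting from the alkyne and the boron reagent apart, the calculation has a barrier of 10.5 kcal/mol at ωB97M-V/def2-TZVP//B3LYP-D3(BJ)/def2-SVP in the gas phase, in electronic energy, above the separated molecules.

The two molecules can also meet before anything reacts. From that meeting point the calculation has a barrier of 15.6 kcal/mol at ωB97M-V/def2-TZVP//B3LYP-D3(BJ)/def2-SVP in the gas phase, in electronic energy, above the complex of the two partners. Counted from the complex of the two partners the barrier in electronic energy at B3LYP-D3(BJ)/def2-SVP in the gas phase is 7.3 kcal/mol higher than counted from the separated molecules. Keep basis-set superposition in mind: with a double-zeta basis, partners that sit close use each other's basis functions, so the complex and the saddle point both come out a few kcal/mol too low relative to the separated molecules.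

Now I keep the geometries as they are and change the method used for the energy. The barrier in electronic energy above the separated molecules in the gas phase, always with the saddle point and the minima on both sides as optimised at B3LYP-D3(BJ)/def2-SVP, comes to 6.3 kcal/mol at B3LYP-D3(BJ)/def2-SVP, 13.8 kcal/mol at B3LYP/6-31G(d), 6.8 kcal/mol at PBE0-D3(BJ)/def2-TZVP, 12.3 kcal/mol at ωB97X-D/def2-TZVP and 10.5 kcal/mol at ωB97M-V/def2-TZVP. Each method can then be held against the one that produced the geometries. For the first of them, in electronic energy in the gas phase, the change from B3LYP-D3(BJ)/def2-SVP to B3LYP/6-31G(d)//B3LYP-D3(BJ)/def2-SVP raises the barrier, counted from the separated molecules, by 7.5 kcal/mol. For the second, in electronic energy in the gas phase, the change from B3LYP-D3(BJ)/def2-SVP to PBE0-D3(BJ)/def2-TZVP//B3LYP-D3(BJ)/def2-SVP moves the barrier, counted from the separated molecules, by 0.5 kcal/mol: the two values count as about the same. For the third, in electronic energy in the gas phase, the change from B3LYP-D3(BJ)/def2-SVP to ωB97X-D/def2-TZVP//B3LYP-D3(BJ)/def2-SVP raises the barrier, counted from the separated molecules, by 6.0 kcal/mol.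

Last comes the surrounding medium, tried in two treatments for each of two solvents. At B3LYP-D3(BJ)/def2-SVP, in electronic energy, a conductor-like polarizable continuum model of acetonitrile in place of the gas phase lowers the barrier, counted from the separated molecules, by 3.9 kcal/mol. The second treatment of that solvent stands beside it: at B3LYP-D3(BJ)/def2-SVP, in electronic energy, the SMD (solvation model based on density) continuum model of acetonitrile in place of the gas phase lowers the barrier, counted from the separated molecules, by 3.6 kcal/mol. The other solvent gets the same two treatments. At B3LYP-D3(BJ)/def2-SVP, in electronic energy, a conductor-like polarizable continuum model of toluene in place of the gas phase lowers the barrier, counted from the separated molecules, by 2.0 kcal/mol. At B3LYP-D3(BJ)/def2-SVP, in electronic energy, the SMD (solvation model based on density) continuum model of toluene in place of the gas phase lowers the barrier, counted from the separated molecules, by 1.5 kcal/mol.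

That leaves the question of where the step leads, from the alkyne to the chlorinated boron product. The step has a -14.0 kcal/mol reaction energy at B3LYP-D3(BJ)/def2-SVP in the gas phase, in electronic energy, between the minima at the two ends of the path. It also has a -12.1 kcal/mol reaction energy at ωB97M-V/def2-TZVP//B3LYP-D3(BJ)/def2-SVP in the gas phase, in electronic energy, between the minima at the two ends of the path.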